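`CC(=O)/[CH:9]=[N+:2](/C)[O-:1].N#C[C:4](C#N)=[CH2:6]`

At the saddle point the reacting atoms O1, N2, C9, C6 and C4 form a ring of five atoms, with the acetyl carbonyl group s-trans to the C9-N2 double bond. The two molecules that supply these atoms are `CC(=O)/[CH:9]=[N+:2](/C)[O-:1]` and `N#C[C:4](C#N)=[CH2:6]`. In the former, C9 carries an acetyl group and one hydrogen and is drawn with a double bond to N2; N2 bears a methyl group and the formal positive charge, and O1 bears the formal negative charge. In the latter, C6 is a methylene end and C4 holds two cyano groups. The product `CC(=O)[C@H:9]1[N:2](C)[O:1][C:4](C#N)(C#N)[CH2:6]1` shows what has to happen. C9-C6 forms and O1-C4 forms, so a ring closes. C9-N2 drops to a single bond, and C6-C4 drops to a single bond. The formal charges on N2 and O1 are gone in the product.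

The saddle point and the minima on both sides of it were optimised at B3LYP-D3(BJ)/def2-SVP in the gas phase. Every other level enters as a single point on those geometries. How high is the barrier at the geometry's own level? What does each of the other levels give for the same step, and how large is each shift?

As a convention for what comes next, energies are given in electronic energy at B3LYP-D3(BJ)/def2-SVP in the gas phase, unless something else is named, and a barrier is counted from the separated molecules. For the barrier, on the geometries optimised at B3LYP-D3(BJ)/def2-SVP, the saddle point's and those of the minima on both sides, the barrier in electronic energy above the separated molecules in the gas phase comes to 1.5 kcal/mol at B3LYP-D3(BJ)/def2-SVP, 6.3 kcal/mol at ωB97X-D/6-311+G(d,p) and 3.1 kcal/mol at ωB97X-D/def2-SVP.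

The reaction energies are a separate matter. The geometry's own level yields a -19.7 kcal/mol reaction energy in electronic energy between the separate, relaxed molecules of the two sides at B3LYP-D3(BJ)/def2-SVP in the gas phase. The single points on the same structures give a -23.3 kcal/mol reaction energy in electronic energy between the separate, relaxed molecules of the two sides at ωB97X-D/6-311+G(d,p)//B3LYP-D3(BJ)/def2-SVP in the gas phase. The remaining level gives a -27.8 kcal/mol reaction energy in electronic energy between the separate, relaxed molecules of the two sides at ωB97X-D/def2-SVP//B3LYP-D3(BJ)/def2-SVP in the gas phase.

The shifts of the barrier are taken in the same order of levels. Set against B3LYP-D3(BJ)/def2-SVP, ωB97X-D/6-311+G(d,p)//B3LYP-D3(BJ)/def2-SVP raises the barrier, counted from the separated molecules, by 4.8 kcal/mol, both in electronic energy in the gas phase. Set against B3LYP-D3(BJ)/def2-SVP, ωB97X-D/def2-SVP//B3LYP-D3(BJ)/def2-SVP raises the barrier, counted from the separated molecules, by 1.6 kcal/mol, both in electronic energy in the gas phase.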